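`F[C:8][F:5].COC(=O)O[C:2]#[C:3]C(F)(F)F`

Notes to self, carbene step. Two fluorines sit on the carbene carbon C8, one of them labelled F5, and C8 carries nothing else. The alkyne has two different ends: C2 carries the oxygen of a methyl carbonate group, and C3 carries a trifluoromethyl group. The whole step as drawn: `F[C:8][F:5].COC(=O)O[C:2]#[C:3]C(F)(F)F>>COC(=O)O[C:2]1=[C:3](C(F)(F)F)[C@:8]1(F)[F:5]`. As drawn, from left to right, this step is an addition of a singlet carbene to an alkyne (a cyclopropene forms). The carbene `F[C:8][F:5]` is a single carbon with two neighbours, both fluorine. In the alkyne `COC(=O)O[C:2]#[C:3]C(F)(F)F`, C2-C3 is the triple bond, and neither end bears a hydrogen. Each alkyne carbon has two neighbours: its group and the other alkyne carbon. Two bonds form, C8-C2 and C8-C3, and C8 is the atom the new bonds share. C2-C3 is drawn triple on the left and double on the right. New in the product `COC(=O)O[C:2]1=[C:3](C(F)(F)F)[C:8]1(F)[F:5]` is a three-membered ring with its double bond in the ring. C8 now has four neighbours, its two fluorines and both ring carbons, and C2 and C3 have three each. Barriers from the separated molecules, in electronic energy, in the gas phase, on geometries optimised at B3LYP-D3(BJ)/def2-SVP. Between M06-2X/def2-TZVP and ωB97M-V/def2-TZVP this step's barrier moves by +0.8 kcal/mol: from 8.8 kcal/mol to 9.6 kcal/mol. Among the 82 steps of its class computed alike the median move is +1.6 kcal/mol; between +1.0 kcal/mol and +1.9 kcal/mol lie eight of ten: this step lies under the lower end of that span. For a next step computed alike expect the barrier at ωB97M-V/def2-TZVP within 0.6 kcal/mol of its barrier at M06-2X/def2-TZVP plus the class's median: eight of ten or more of the counted steps lay inside. For this step the sum of 8.8 kcal/mol and the median is 10.4 kcal/mol; the barrier at ωB97M-V/def2-TZVP is 9.6 kcal/mol, 0.8 kcal/mol away, outside the allowance; without the median the distance is 0.8 kcal/mol. This step does not belong to the 82 steps counted.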